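Let us start at the reactant end of the path, with the one species on the left of the board, `C[B@H-:6](C1CC1)[N+:7](C)=[CH2:1]`. We take it atom by atom. B6 carries four substituents: a methyl group, a three-membered carbon ring, the hydrogen H6 and the nitrogen N7. That makes four bonds at boron, and the drawing gives B6 a formal negative charge. N7 carries a methyl group, B6 and a double bond to the methylene end C1, and the drawing gives N7 a formal positive charge. The adduct as a whole is therefore neutral, with its two formal charges on neighbouring atoms. H6 stands on boron and C1 stands on nitrogen, one at each side of the B6-N7 link. Going from H6 through B6 and N7 to C1, we trace a chain of four atoms.

Now we write out the whole step: `C[B@H-:6](C1CC1)[N+:7](C)=[CH2:1]>>C[B:6](C1CC1)[N:7](C)[CH3:1]`. The step drawn here, read from left to right, is a hydride shift from boron to carbon in the Lewis adduct of a borane and an imine. The step starts from the Lewis adduct of the borane and the imine, and the B-N bond stays; the saddle point and the path are computed here for that adduct alone, in the gas phase.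

We compare the two sides of the arrow. On the right the former H6 stands on C1, and C1 is a methyl group on N7. So H6-C1 forms and B6-H6 breaks. C1-N7 drops to a single bond. N7 has the same three neighbours on both sides: its methyl group, B6 and C1. Boron keeps its methyl group and its ring, and on the right it has three bonds. B6 and N7 both stand uncharged on the right.

Numbers come next, and they need their conventions: unless something else is named, an energy here is an electronic energy at B3LYP-D3(BJ)/def2-SVP in the gas phase and a barrier is counted from the minimum at the reactant end of the path, and the bond orders are of Wiberg's kind, in the IAO basis and the charges are IAO charges.

Where on the path does the transition state lie? The transition state comes at 25% of the stretch of the path in which the bonds change. At that saddle point we look at the two bonds of H6, namely H6-C1 and B6-H6: the point at 25% of the stretch of the path in which the bonds change has an electronic energy at B3LYP-D3(BJ)/def2-SVP in the gas phase of 28.2 kcal/mol above the minimum at the reactant end of the path, with 1.87 Å for H6-C1 (bond order 0.12), 1.27 Å for B6-H6 (0.74).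

How high is the barrier? The calculation gives a 28.2 kcal/mol barrier at B3LYP-D3(BJ)/def2-SVP in the gas phase, in electronic energy, above the minimum at the reactant end of the path. Beside it we write a 27.4 kcal/mol barrier at ωB97M-V/def2-TZVP//B3LYP-D3(BJ)/def2-SVP in the gas phase, in electronic energy, above the minimum at the reactant end of the path.

And how far has the bond order moved at the transition state? At the transition state the two forming and breaking bonds stand, on average, at 17% of their change in bond order; under 40% counts as early and over 60% as late, so it is early; the per cent of the stretch measures something else, the place on the way.

Along the path the bonds change in one stage.

We keep our eyes on H6 and its two bonds, H6-C1 and B6-H6, and go on along the path: the point at 99% of the stretch of the path in which the bonds change has an electronic energy at B3LYP-D3(BJ)/def2-SVP in the gas phase of 0.9 kcal/mol below the minimum at the reactant end of the path, with 1.12 Å for H6-C1 (bond order 0.89), 2.02 Å for B6-H6 (0.04). At 99% of that stretch the path is not yet at its end: the energy there lies 34.2 kcal/mol above the minimum at the product end of the path. The step as a whole comes to a reaction energy of -35.1 kcal/mol at B3LYP-D3(BJ)/def2-SVP in the gas phase, in electronic energy, between the minima at the two ends of the path.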